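The same two molecules stand at the start of both paths: `[CH:5]#[N+:7][NH-:1]` and `C[C:2]#[C:3]c1ccccc1F`. One is an open chain of three heavy atoms, C5, N7 and N1, with a positive formal charge on N7 and a negative one on N1; C5 carries a hydrogen and is triple-bonded to N7, and N1 carries a hydrogen too. The other has a triple bond between C2 and C3; C2 bears a methyl group, and C3 bears a benzene ring with a fluorine on the ring carbon neighbouring the point of attachment.

The ends of the chain, C5 and N1, each need a partner on the triple bond, and there are two ways to pair them. Path 2 is drawn as `[CH:5]#[N+:7][NH-:1].C[C:2]#[C:3]c1ccccc1F>>C[c:2]1[nH:1][n:7][cH:5][c:3]1-c1ccccc1F`: C5-C3 forms and N1-C2 forms. Path 1 is drawn as `[CH:5]#[N+:7][NH-:1].C[C:2]#[C:3]c1ccccc1F>>C[c:2]1[cH:5][n:7][nH:1][c:3]1-c1ccccc1F`: C5-C2 forms and N1-C3 forms. Each product holds a five-membered ring made of N1, N7, C5, C2 and C3, and neither product carries a formal charge. The products are `C[c:2]1[nH:1][n:7][cH:5][c:3]1-c1ccccc1F` and `C[c:2]1[cH:5][n:7][nH:1][c:3]1-c1ccccc1F`. In the product of path 2, C2 with its methyl group is joined to N1 and C3 with its fluorophenyl ring is joined to C5; in the product of path 1 these partners are exchanged. What do the two saddle points look like? How high is each barrier, counted from the same start? Do the paths part anywhere on the way?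

Path 2 comes first. The reacting atoms there form a ring of five atoms at the transition state, closed on one side by C5 and C3 and on the other by N1 and C2. The optimised structure shows C5-C3 at 2.33 Å and N1-C2 at 2.36 Å at the transition state of path 2. Bond orders are Wiberg bond orders in the IAO basis, at B3LYP-D3(BJ)/def2-SVP. How far have the two new bonds come by then? In these terms, on average the two forming bonds stand at 17% of their change in bond order at the transition state of path 2.

Path 1 pairs the atoms the other way round, and here too the reacting atoms form a ring of five atoms at the transition state. Its saddle point shows C5-C2 at 2.33 Å and N1-C3 at 2.47 Å at the transition state of path 1. In bond order, on average the two forming bonds stand at 16% of their change in bond order.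

Now the energy: what does it take to reach these two saddle points from the common start? Here the level is ωB97M-V/def2-TZVP//B3LYP-D3(BJ)/def2-SVP in the gas phase, energies are told in electronic energy and a barrier is measured from the separated molecules, save where something else is named. For the two paths, the barrier in electronic energy above the separated molecules at ωB97M-V/def2-TZVP//B3LYP-D3(BJ)/def2-SVP in the gas phase on path 1, 11.1 kcal/mol, and that on path 2, 10.9 kcal/mol, are about the same. Put as a single gap, the barrier in electronic energy above the separated molecules at ωB97M-V/def2-TZVP//B3LYP-D3(BJ)/def2-SVP in the gas phase of path 2 and that of path 1 lie 0.2 kcal/mol apart, which counts as about the same. Path 2 and path 1 lie too close to name a winner.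

The two rings are different isomers, and the next question concerns the whole reaction. For the finished rings, the reaction energy in electronic energy between the separate, relaxed molecules of the two sides at ωB97M-V/def2-TZVP//B3LYP-D3(BJ)/def2-SVP in the gas phase on path 1, -108.3 kcal/mol, and that on path 2, -109.2 kcal/mol, are about the same.

Back at the saddle points, does one new bond run ahead of its partner on either path? At the transition state of path 2, C5-C3 and N1-C2 are about equally far along, and at the transition state of path 1, C5-C2 and N1-C3 are about equally far along. Does a finer measure of that balance separate the paths? The synchronicity at the transition state of path 2, 0.99, is larger than that at the transition state of path 1, 0.91. And where do the saddle points lie between the molecules and the rings? The transition state is early in both paths.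

One comparison remains, with the method used for the geometries. The barrier in electronic energy above the separated molecules at B3LYP-D3(BJ)/def2-SVP in the gas phase on path 1, 7.8 kcal/mol, and that on path 2, 8.4 kcal/mol, are about the same.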